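`CO[C:7]1=[C:1](F)[CH2:5][S:9](=O)(=O)[CH2:2]1>>CO[C:7]([C:1](F)=[CH2:5])=[CH2:2].O=[S:9]=O`

`COC(OC)[C:1]1=[C:7](OC)[CH2:2][S:9](=O)(=O)[CH2:5]1>>COC(OC)[C:1]([C:7](OC)=[CH2:2])=[CH2:5].O=[S:9]=O`

Read from left to right, both reactions drawn here are of one class: each is a cheletropic loss of sulfur dioxide from a 3-sulfolene to a diene.

The single change between the two structures is the group on C1: a fluorine atom in the fluoro member, a dimethoxymethyl group in the dimethoxymethyl member. That group is one carbon carrying a hydrogen and two methoxy groups. Everything else in the two drawings is the same. Each reactant is a five-membered ring of four carbons and one sulfur, and the sulfur carries two oxygens. The ring double bond joins C1 and C7, and C7 carries a methoxy group in both members. C5 links C1 to S9, and C2 links C7 to S9.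

The bond changes are the same in both reactions. C5-S9 and C2-S9 break. C5-C1 rises to a double bond, C7-C2 rises to a double bond, and C1-C7 drops to a single bond. The changed group stands on C1, which has no bond to sulfur. C1 is bonded directly to C5, and C5-S9 is one of the bonds that break. Each reaction gives two products: sulfur dioxide and an open-chain diene, with C5 and C2 as its methylene ends and C1 and C7 as its inner carbons, each carrying its group.

A barrier means, for both members, the height above the reactant at its lowest located minimum; gaps of 1.0 kcal/mol or less are left uncalled; one set of geometries, from B3LYP-D3(BJ)/def2-SVP, serves both levels; electronic energy and the gas phase apply to every barrier here.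

The fluoro member comes to a barrier of 19.5 kcal/mol at B3LYP-D3(BJ)/def2-SVP, the dimethoxymethyl member to one of 17.5 kcal/mol: the two lie 2.0 kcal/mol apart, and the dimethoxymethyl member has the lower barrier.

At ωB97M-V/def2-TZVP the barrier is 32.4 kcal/mol for the fluoro member and 31.9 kcal/mol for the dimethoxymethyl member, a gap of 0.5 kcal/mol: too close to call.

With the change of level the fluoro member's barrier moves by +12.9 kcal/mol and the dimethoxymethyl member's by +14.4 kcal/mol; the dimethoxymethyl member's barrier less the fluoro member's makes a gap of -2.0 kcal/mol before the change and of -0.5 kcal/mol after, a move of 1.5 kcal/mol.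

Taking the counted pairs of the class together, 438 pairs of 294 reactions, the same change of level moves a barrier by 13.9 kcal/mol in the median and a pair's gap by 0.6 kcal/mol, sizes without sign; eight of ten gaps move by 1.2 kcal/mol or less; the order that is called at B3LYP-D3(BJ)/def2-SVP, in 266 pairs, stands at ωB97M-V/def2-TZVP in 229, is turned round in none and is too close to call in 37; the class's count takes in this pair too.

Where a further pair of the class comes in, take the gap at B3LYP-D3(BJ)/def2-SVP as the estimate of the gap at ωB97M-V/def2-TZVP, usually to within 1.2 kcal/mol; against a gap's 0.6 kcal/mol, a barrier's own median move is 13.9 kcal/mol: twice as much or more; these numbers are on the change of level alone, not on how true either level is.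

Here the gap moves by 1.5 kcal/mol, which is beyond the allowance of 1.2 kcal/mol; the order of the two is called at B3LYP-D3(BJ)/def2-SVP and too close to call at ωB97M-V/def2-TZVP.

How often such an estimate holds was counted on some computed cases of the class; for further cases it may hold less often.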